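At the reactant end of the path every bond stands as drawn in the starting material, `CC(C)(C)S[C:2]([O:6][CH2:1][CH:3]=[CH2:7])=[S:8]`. C2 is the carbon to keep an eye on: it carries a double bond to S8, a single bond to O6 and the sulfur of the tert-butyl thio group. O6 carries the allyl chain, and that chain reads C1, the methylene next to oxygen, then C3, the middle carbon, then C7, the terminal methylene of the carbon-carbon double bond. Counted from S8 through C2, O6, C1 and C3 to C7, that makes a chain of six atoms.

The step as drawn is `CC(C)(C)S[C:2]([O:6][CH2:1][CH:3]=[CH2:7])=[S:8]>>CC(C)(C)S[C:2](=[O:6])[S:8][CH2:7][CH:3]=[CH2:1]`. The step drawn here, read from left to right, is a concerted [3,3] rearrangement of an O-allylic thiono compound to the S-allylic thiolo compound.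

Put the two sides next to each other and the changes can be read off. S8-C7 forms, which joins the two ends of that chain, and O6-C1 breaks. The thiocarbonyl group changes over: S8-C2 drops to a single bond and C2-O6 rises to a double bond, so oxygen ends up as the carbonyl oxygen on C2. In the chain, C3-C7 drops to a single bond and C1-C3 rises to a double bond, so C1 is now the terminal methylene and C7 the carbon tied to sulfur. The tert-butyl thio group on C2 stays as it is.

At the saddle point the reacting atoms form a ring of six atoms, and its shape is a boat: they lie roughly as in the boat form of cyclohexane, not as in its chair form. The path runs in one stage.

Now some ground rules for the numbers. Barriers are counted from the minimum at the reactant end of the path; unless something else is named they are given in electronic energy, in the gas phase, at B3LYP-D3(BJ)/def2-SVP. Bond orders are Wiberg bond orders in the IAO basis and charges are IAO charges.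

Three things matter to someone weighing this step: how the two drawn bonds stand on the way up, where the top lies, and what it costs. Which lengths and bond orders do O6-C1 and S8-C7 have on the way up? 24% into the stretch of the path in which the bonds change, the electronic energy at B3LYP-D3(BJ)/def2-SVP in the gas phase stands at 22.9 kcal/mol above the minimum at the reactant end of the path; S8-C7 is 2.69 Å long (bond order 0.17), O6-C1 is 1.77 Å long (0.59).

Where does the transition state lie? 34% of the stretch of the path in which the bonds change lies before the transition state. Early or late is judged here by the bond orders: on average the two forming and breaking bonds have come 40% of their way at the transition state (early under 40%, late over 60%), which makes it central; the place on the way, in per cent of the stretch, is a second measure.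

And what does it cost to get over the top? The calculation gives a 24.3 kcal/mol barrier in electronic energy above the minimum at the reactant end of the path at B3LYP-D3(BJ)/def2-SVP in the gas phase. Beside it stands a 29.1 kcal/mol barrier in electronic energy above the minimum at the reactant end of the path at ωB97M-V/def2-TZVP//B3LYP-D3(BJ)/def2-SVP in the gas phase.

What has become of S8-C7 and O6-C1 on the product side of the transition state? 96% into the stretch of the path in which the bonds change, the electronic energy at B3LYP-D3(BJ)/def2-SVP in the gas phase stands at 2.4 kcal/mol above the minimum at the reactant end of the path; S8-C7 is 2.02 Å long (bond order 0.87), O6-C1 is 2.47 Å long (0.03). The point at 96% of that stretch is not the path's end: its energy stands 17.8 kcal/mol above the minimum at the product end of the path. For the whole step the calculation arrives at a reaction energy of -15.4 kcal/mol in electronic energy between the minima at the two ends of the path at B3LYP-D3(BJ)/def2-SVP in the gas phase.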